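Let us put the structures on the board: the two dienes `C=C/C=C/C(F)(F)F` and `C=CC=C`, and the aldehyde `O=CCc1cc(F)cc(F)c1` that meets each of them. With labels, the trifluoromethyl case is `FC(F)(F)/[CH:1]=[CH:6]/[CH:8]=[CH2:2].Fc1cc(F)cc(C[CH:7]=[O:9])c1>>Fc1cc(F)cc(C[C@H:7]2[CH2:2][CH:8]=[CH:6][C@H:1](C(F)(F)F)[O:9]2)c1`. One thing separates the two dienes, the group on C1: one member has a trifluoromethyl group there, the other a hydrogen. C1 is a diene end that gains a bond to O9, so the change sits directly on a reacting atom. C2, the other end, is a methylene end in both, and C7, the aldehyde carbon, bears the arylmethyl group in both. Two bonds form, C2-C7 and C1-O9, and a six-membered ring closes. C7-O9 drops to a single bond, C8-C6 rises to a double bond, and C2-C8 and C6-C1 drop to single bonds.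

From these structures the forecaster reasoned that an aldehyde would want a diene able to push electron density into C7. The forecaster argued that a trifluoromethyl group would pull density away through its bonds and would leave this diene a poorer match. Repulsion was expected too, between the fluorine lone pairs and the approaching oxygen. The forecaster expected the hydrogen member to have the lower barrier, and it guessed a gap of definite size between the two.

For the energies, unless something else is named, barriers are counted from the separated molecules and given in electronic energy, in the gas phase, at ωB97M-V/def2-TZVP//B3LYP-D3(BJ)/def2-SVP. As to the ordering of the two members, the blind forecast that the hydrogen member would have the lower barrier holds: the barrier in electronic energy above the separated molecules at ωB97M-V/def2-TZVP//B3LYP-D3(BJ)/def2-SVP in the gas phase for the hydrogen member, 24.3 kcal/mol, is lower than that for the trifluoromethyl member, 25.4 kcal/mol. In the calculation, the barrier in electronic energy above the separated molecules at ωB97M-V/def2-TZVP//B3LYP-D3(BJ)/def2-SVP in the gas phase of the trifluoromethyl member lies 1.1 kcal/mol above that of the hydrogen member. The blind forecast of 3.0 kcal/mol for the gap by which the hydrogen member would lie below the other, both barriers taken in electronic energy above the separated molecules at ωB97M-V/def2-TZVP//B3LYP-D3(BJ)/def2-SVP in the gas phase, came out 1.9 kcal/mol too large, which counts as a hit.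

Now we go to the saddle points themselves. Charges are IAO charges and bond orders are Wiberg bond orders in the IAO basis, at B3LYP-D3(BJ)/def2-SVP. The transition state is central in both members. The next bond to ask about is C1-O9, on the atom that carries the group we changed. The optimised structures show C1-O9 at 2.02 Å at the transition state of the trifluoromethyl member and C1-O9 at 2.05 Å at the transition state of the hydrogen member. Staying on C1, the charge on C1 at the transition state of the hydrogen member, -0.12 e, is more negative than that at the transition state of the trifluoromethyl member, -0.04 e. Moving out to C2-C7 and the other reacting atoms, the two members are about the same in the C2-C7 distance, the charge on C2, the charge on C7 and the charge on O9, all at the transition state.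

Where the step ends, the reaction energy in electronic energy between the separate, relaxed molecules of the two sides at ωB97M-V/def2-TZVP//B3LYP-D3(BJ)/def2-SVP in the gas phase for the hydrogen member, -29.2 kcal/mol, and that for the trifluoromethyl member, -29.8 kcal/mol, are about the same. Last, we go back to the barriers: the barrier in electronic energy above the separated molecules at B3LYP-D3(BJ)/def2-SVP in the gas phase for the hydrogen member, 18.4 kcal/mol, and that for the trifluoromethyl member, 19.0 kcal/mol, are about the same.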